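The anion `CC(C)(C)[O-:9]` carries its formal charge on O9, an oxygen attached to a carbon with three methyl groups. Its partner `FC(F)(F)[C@@H]1[CH2:1][O:3]1` holds a ring of three atoms. In that ring C1 is a methylene carbon, O3 is the ring oxygen, and the remaining carbon bears the trifluoromethyl group. In the step O9-C1 forms and C1-O3 breaks, and the product `CC(C)(C)[O:9][CH2:1][C@H]([O-:3])C(F)(F)F` has the formal charge on O3, next to the carbon with the trifluoromethyl group.

How high should the climb be? The forecaster reasoned that opening the small ring would already help at the transition state. It reasoned that the trifluoromethyl group would make the ring readier to be attacked and would steady the charge growing on O3. The forecaster thought that the three methyl groups around O9 would hamper the approach to C1, and that the polar medium would hold the compact reactant anion more tightly than the spread charge of the transition state.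

What of the energy of the whole step? The forecaster expected the exchange of a ring bond for an ordinary ether bond to pay well. It expected O3 to be the better home for the charge, with the medium taking a part of that back.

A convention is needed before any energy: the level is ωB97M-V/def2-TZVP//B3LYP-D3(BJ)/ma-def2-SVP (with p functions on hydrogen) in a conductor-like polarizable continuum model of methanol and the energies are given in electronic energy, unless something else is named; a barrier is counted from the separated molecules; the geometries were optimised in that medium too. For the saddle point the calculation gives a 6.3 kcal/mol barrier in electronic energy above the separated molecules at ωB97M-V/def2-TZVP//B3LYP-D3(BJ)/ma-def2-SVP (with p functions on hydrogen) in a conductor-like polarizable continuum model of methanol. Concerning this height, the blind forecast of 13.0 kcal/mol for the barrier in electronic energy above the separated molecules at ωB97M-V/def2-TZVP//B3LYP-D3(BJ)/ma-def2-SVP (with p functions on hydrogen) in a conductor-like polarizable continuum model of methanol was 6.7 kcal/mol too high. The blind forecast of -30.0 kcal/mol for the reaction energy in electronic energy between the separate, relaxed molecules of the two sides at ωB97M-V/def2-TZVP//B3LYP-D3(BJ)/ma-def2-SVP (with p functions on hydrogen) in a conductor-like polarizable continuum model of methanol was 9.2 kcal/mol too high.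

Which number results from other kinds of energy? With vibrations included, going from electronic energy to electronic energy with zero-point energy at B3LYP-D3(BJ)/ma-def2-SVP (with p functions on hydrogen) in a conductor-like polarizable continuum model of methanol moves the barrier, counted from the separated molecules, by 0.2 kcal/mol, which counts as about the same. One kind further, going from electronic energy to enthalpy at B3LYP-D3(BJ)/ma-def2-SVP (with p functions on hydrogen) in a conductor-like polarizable continuum model of methanol moves the barrier, counted from the separated molecules, by 0.3 kcal/mol, which counts as about the same. Next in line, going from electronic energy to free energy (harmonic, 1 atm) at B3LYP-D3(BJ)/ma-def2-SVP (with p functions on hydrogen) in a conductor-like polarizable continuum model of methanol raises the barrier, counted from the separated molecules, by 10.9 kcal/mol.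

The standard state is the agreed concentration or pressure at which every species is counted, and for dissolved species a molar concentration is the usual choice. The same saddle point then has a 16.4 kcal/mol barrier in free energy (low modes after Grimme, 1 M) above the separated molecules at ωB97M-V/def2-TZVP//B3LYP-D3(BJ)/ma-def2-SVP (with p functions on hydrogen) in a conductor-like polarizable continuum model of methanol.

What do other levels give? The answer: on the geometries optimised at B3LYP-D3(BJ)/ma-def2-SVP (with p functions on hydrogen), the saddle point's and those of the minima on both sides, the barrier in electronic energy above the separated molecules in a conductor-like polarizable continuum model of methanol comes to 5.9 kcal/mol at B3LYP-D3(BJ)/ma-def2-SVP (with p functions on hydrogen), 6.4 kcal/mol at PBE0-D3(BJ)/def2-TZVP, 7.5 kcal/mol at ωB97X-D/def2-TZVP and 6.3 kcal/mol at ωB97M-V/def2-TZVP.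

The medium comes next: going from the gas phase to a conductor-like polarizable continuum model of dichloromethane at B3LYP-D3(BJ)/ma-def2-SVP (with p functions on hydrogen), both on the geometries optimised in a conductor-like polarizable continuum model of methanol, in electronic energy, raises the barrier, counted from the separated molecules, by 17.4 kcal/mol. Likewise going from the gas phase to a conductor-like polarizable continuum model of methanol at B3LYP-D3(BJ)/ma-def2-SVP (with p functions on hydrogen), both on the geometries optimised in a conductor-like polarizable continuum model of methanol, in electronic energy, raises the barrier, counted from the separated molecules, by 19.3 kcal/mol.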